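Let us read the drawing together before any number comes in. Here is the first member: `C[C:8](=[O:1])[C@@H:4](C1OCCO1)[SiH3:5]>>C/[C:8]([O:1][SiH3:5])=[CH:4]\C1OCCO1`. You see a methyl group and O1 on the carbonyl carbon C8. Next to it stands C4, which carries a hydrogen, the silyl group with Si5, and a 1,3-dioxolan-2-yl ring. What happens? Silicon moves from carbon to oxygen. Si5-O1 forms, Si5-C4 breaks, C4-C8 rises to a double bond and C8-O1 drops to a single bond. Now the second member: `C[C:8](=[O:1])[C@@H:4](c1ccncc1)[SiH3:5]>>C/[C:8]([O:1][SiH3:5])=[CH:4]\c1ccncc1`. What has changed? One group, and it sits on C4, itself a reacting atom: the 4-pyridyl ring stands where the 1,3-dioxolan-2-yl ring stood.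

What would a forecaster make of this from the structures alone? The forecaster reasoned that negative charge would build up on C4 as silicon leaves. It argued that the group on C4 should set the barrier by how well it tolerates that charge. The forecaster expected the 4-pyridyl ring to carry the charge onto its nitrogen and to conjugate with the new double bond. The forecaster expected the 1,3-dioxolan-2-yl group to offer no pi system, and it thought the oxygen lone pairs would repel the charge. The forecaster concluded that the 4-pyridyl member would have the lower barrier, and it guessed a size for the gap.

Unless something else is named, an energy here is an electronic energy at ωB97M-V/def2-TZVP on geometries from B3LYP-D3(BJ)/def2-SVP in the gas phase, and a barrier is counted from the reactant at its lowest located minimum. The blind forecast that the 4-pyridyl member would have the lower barrier holds: the barrier in electronic energy above the reactant at its lowest located minimum at ωB97M-V/def2-TZVP//B3LYP-D3(BJ)/def2-SVP in the gas phase for the 4-pyridyl member, 23.7 kcal/mol, is lower than that for the 1,3-dioxolan-2-yl member, 27.1 kcal/mol. As for the size of the gap, the blind forecast of 5.0 kcal/mol for the gap by which the 4-pyridyl member would lie below the other, both barriers taken in electronic energy above the reactant at its lowest located minimum at ωB97M-V/def2-TZVP//B3LYP-D3(BJ)/def2-SVP in the gas phase, came out 1.6 kcal/mol too large, which counts as a hit. So what does swapping the group do to the barrier? The barrier in electronic energy above the reactant at its lowest located minimum at ωB97M-V/def2-TZVP//B3LYP-D3(BJ)/def2-SVP in the gas phase of the 1,3-dioxolan-2-yl member lies 3.4 kcal/mol above that of the 4-pyridyl member.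

Now you look inside each transition state. By bond order is meant the Wiberg bond order in the IAO basis, at B3LYP-D3(BJ)/def2-SVP. Start at the carbon that carries the changed group: how long is Si5-C4 there? The two members are about the same in the Si5-C4 distance and the mean share of their change in bond order that the two forming and breaking bonds have made, all at the transition state. Then turn to the oxygen end of the silicon bridge. Si5-O1 at the transition state of the 1,3-dioxolan-2-yl member, 1.91 Å, is shorter than that bond at the transition state of the 4-pyridyl member, 1.95 Å. How evenly do the two bonds change? The synchronicity at the transition state of the 1,3-dioxolan-2-yl member, 0.94, is smaller than that at the transition state of the 4-pyridyl member, 1.00. Within the pyridyl case, Si5-C4 and Si5-O1 are about equally far along at the transition state of the 4-pyridyl member. And where on the path do these saddle points stand? The transition state is central in both members.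

Where does the step end? The reaction energy in electronic energy between the separate, relaxed molecules of the two sides at ωB97M-V/def2-TZVP//B3LYP-D3(BJ)/def2-SVP in the gas phase for the 4-pyridyl member, -9.7 kcal/mol, is lower than that for the 1,3-dioxolan-2-yl member, -5.4 kcal/mol. One last look at the barriers, now from the method that supplied the geometries: the barrier in electronic energy above the reactant at its lowest located minimum at B3LYP-D3(BJ)/def2-SVP in the gas phase for the 4-pyridyl member, 26.4 kcal/mol, is lower than that for the 1,3-dioxolan-2-yl member, 30.6 kcal/mol.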